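Groups at the reacting atoms, read off `O=c1o[cH:5][cH:3][cH:6][cH:7]1.c1cc([CH:4]=[CH2:2])cs1>>O=C1O[C@@H:5]2[CH:3]=[CH:6][C@H:7]1[C@@H:4](c1ccsc1)[CH2:2]2`: C5 carries one hydrogen and is bonded to the ring oxygen, C7 carries one hydrogen and is bonded to the carbonyl carbon, C4 carries one hydrogen and the thiophene ring, and C2 is a methylene end. The step drawn here, read from left to right, is a Diels-Alder reaction of a 2-pyrone with an alkene. Left side, two molecules: the pyrone is a six-membered ring with one ring oxygen and a carbonyl group next to it. The alkene is a thiophene with a vinyl group on the ring carbon once removed from sulfur. Right side, one molecule: a bridged bicyclic lactone. New on the product side: C7-C4 forms and C5-C2 forms. Nothing between two atoms is gone outright. C4-C2 drops to a single bond. C7-C6 drops to a single bond, C3-C5 drops to a single bond, and C6-C3 rises to a double bond. C5 and C7 are the bridgeheads, and three bridges join them: the ring oxygen with the carbonyl carbon, C3 with C6, and C2 with C4. C4, C5 and C7 are drawn as stereocentres.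

A reaction energy is the difference between the separate, relaxed molecules of the two sides; the geometries come from B3LYP-D3(BJ)/def2-SVP and stay the same at both levels; all energies are electronic energies in the gas phase. At B3LYP/def2-SVP this step's reaction energy is -13.5 kcal/mol; at B3LYP-D3(BJ)/def2-SVP it is -23.0 kcal/mol: a shift of -9.5 kcal/mol. Among the 317 steps counted for this class, shifts run from -12.2 kcal/mol to -8.8 kcal/mol in eight cases of ten, with a median of -10.4 kcal/mol; this step is among those counted and lies inside that span. On a further step of the class, the class's rule gives that step's reaction energy at B3LYP-D3(BJ)/def2-SVP as the one at B3LYP/def2-SVP less 10.4 kcal/mol, allowing 1.8 kcal/mol, that span's farthest reach from its median; such a margin covers the move from one level to the other and says nothing of the error left at the second. This step by the rule: -13.5 kcal/mol less 10.4 kcal/mol comes to -23.9 kcal/mol; the value computed at B3LYP-D3(BJ)/def2-SVP is -23.0 kcal/mol, a gap of 0.9 kcal/mol, inside the margin.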